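Bonds to make and break, by their labels, on this reaction: `[N-:8]=[N+:7]=[O:1].c1ccc(C[C:3]#[CH:2])nc1>>c1ccc(C[c:3]2[o:1][n:7][n:8][cH:2]2)nc1`. As drawn, from left to right, this step is a 1,3-dipolar cycloaddition of nitrous oxide to an alkyne. Two bonds have to be made: O1-C3 joins the oxygen end of nitrous oxide to the inner alkyne carbon, and N8-C2 joins the terminal nitrogen to the end alkyne carbon. The drawing has no atom pair that separates. Nitrous oxide is a three-atom chain with N7 in the middle, drawn with two double bonds, a formal plus on N7 and a formal minus on N8. The other molecule is a terminal alkyne: C2 bears one hydrogen, and C3 bears a methylene group. That methylene carbon is attached to a pyridine ring, at the ring carbon next to the ring nitrogen. The product has a ring of five atoms, in the order O1, N7, N8, C2, C3, and it carries no formal charges. O1-N7 drops to a single bond. C3-C2 drops to a double bond. Every barrier here is an electronic energy at B3LYP-D3(BJ)/def2-SVP; a barrier is counted from the separated molecules; the geometries are those optimised in the gas phase, and a solvent model enters by single-point energies on them. From the gas phase to a conductor-like polarizable continuum model of acetonitrile this step's barrier goes from 23.4 kcal/mol to 24.7 kcal/mol: the change of medium shifts the barrier by +1.3 kcal/mol. Across the 99 steps counted in this class, the barrier shifts by a median of +1.7 kcal/mol, in eight of ten steps by +1.3 kcal/mol to +2.3 kcal/mol; this step, itself counted, lies at the lower edge of that span. Should a further step of the class come up, to get the barrier in the conductor-like model of acetonitrile, add 1.7 kcal/mol to the one in the gas phase, plus or minus 0.6 kcal/mol (so far does the span reach from its median); what the margin covers is the shift's spread among the counted steps, not a model's error. Carried out on this step, the rule gives 23.4 kcal/mol plus 1.7 kcal/mol, that is 25.1 kcal/mol; computed in the conductor-like model of acetonitrile, the barrier is 24.7 kcal/mol, a distance of 0.4 kcal/mol, inside the margin; without the 1.7 kcal/mol of the rule the gap is 1.3 kcal/mol.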